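`C[C:7]([O:9][CH2:3][C:6](c1ccoc1)=[CH2:4])=[S:2]`

Take the bonds S2-C4 and O9-C3 and find their atoms in the reaction as drawn: `C[C:7]([O:9][CH2:3][C:6](c1ccoc1)=[CH2:4])=[S:2]>>C[C:7](=[O:9])[S:2][CH2:4][C:6](c1ccoc1)=[CH2:3]`. As drawn, from left to right, this step is a [3,3] rearrangement of an O-allylic thiono compound to the S-allylic thiolo compound, drawn as one step.

What is the molecule on the left? C7 has a double bond to S2 and a single bond to O9. O9 is bonded to C3, C3 to C6, and C6 has a double bond to the terminal carbon C4. And the molecule on the right? It is an isomer of the first: C7 has a double bond to O9 and a single bond to S2, S2 is bonded to C4, C4 to C6, and C6 has a double bond to the terminal carbon C3.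

Which bond is new on the product side? S2-C4 forms, joining sulfur to carbon. Which bond is gone? O9-C3 breaks, parting oxygen from carbon. C7-O9 rises to a double bond, and S2-C7 drops to a single bond. C3-C6 rises to a double bond, and C6-C4 drops to a single bond.

What else do you see at the reacting atoms? C7 carries a methyl group on both sides. C6 carries a furan ring, joined through a ring carbon that has no bond to the ring oxygen. C3 and C4 each carry two hydrogens.

All energies are electronic energies in the gas phase; the two levels differ in how the energy is computed, not in the structures: the geometries are those of B3LYP-D3(BJ)/def2-SVP; a reaction energy is the difference between the reactant and the product, each at its lowest located minimum. For this step the calculation gives a reaction energy of -13.1 kcal/mol at B3LYP-D3(BJ)/def2-SVP and of -14.1 kcal/mol at ωB97M-V/def2-TZVP: the reaction energy shifts by -1.0 kcal/mol. Among the 344 steps counted for this class, the same change of level shifts the reaction energy by -1.3 kcal/mol in the median, by -1.9 kcal/mol to -0.8 kcal/mol in eight of ten; this step, one of those counted, lies inside that span. On a further step of the class, its reaction energy at B3LYP-D3(BJ)/def2-SVP less 1.3 kcal/mol stands for the one at ωB97M-V/def2-TZVP, usually to within 0.6 kcal/mol, that span's farthest reach from its median; such a margin covers the move from one level to the other and says nothing of the error left at the second. Applied to this step, the rule turns -13.1 kcal/mol into -14.4 kcal/mol (less 1.3 kcal/mol), where ωB97M-V/def2-TZVP gives -14.1 kcal/mol, 0.3 kcal/mol away, inside the margin.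

How often such an estimate holds was counted on some computed cases of the class; for further cases it may hold less often.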